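The methyl member is `C[C:9]#[CH:7].C[S:4][OH:6]>>C/[CH:9]=[CH:7]/[S@:4](C)=[O:6]`, and the cyclopropyl member is `C[C:9]#[CH:7].C1CC1[S:4][OH:6]>>C/[CH:9]=[CH:7]/[S@:4](C1CC1)=[O:6]`.

The pair shown is made of two reactions of a single class: each time, from left to right as drawn, a syn addition of a sulfenic acid to an alkyne over five centres, giving the vinyl sulfoxide.

Both members have the same alkyne on the left-hand side: C9 carries a methyl group, C7 carries a hydrogen, and a triple bond joins the two. The second molecule on that side is a sulfenic acid, with H6 on O6 and O6 on S4. The right-hand side of each reaction is one molecule, the vinyl sulfoxide. For both members the bonds C9-H6 and C7-S4 are new on that side, and O6-H6 is gone. C9-C7 is a double bond there, and the sulfur-oxygen bond is drawn double. The one group that is changed stands on S4: a methyl group in the methyl member, a cyclopropyl group in the cyclopropyl member. It sits directly on an atom whose bonds change, on both sides of the reaction, and the cyclopropyl ring is joined to S4 through one ring carbon.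

The same structures, those optimised in the gas phase, are used in both media; a reaction energy is, for both members, the difference between the separate, relaxed molecules of the two sides, left-hand side subtracted from right-hand side; which member has the lower, that is the more negative, reaction energy is said only for differences above 1.0 kcal/mol; neither the kind of energy nor the level changes: each number is an electronic reaction energy at B3LYP-D3(BJ)/def2-SVP.

The methyl member's reaction energy in the gas phase amounts to -24.7 kcal/mol, the cyclopropyl member's to -26.3 kcal/mol; the difference comes to 1.6 kcal/mol, and the lower value belongs to the cyclopropyl member.

For the reaction energy in a conductor-like polarizable continuum model of toluene the calculation returns -24.2 kcal/mol for the methyl member and -25.4 kcal/mol for the cyclopropyl member; the difference comes to 1.2 kcal/mol, and the lower value belongs to the cyclopropyl member.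

On paper, the cyclopropyl member's reaction forwards and the methyl member's backwards add up to an exchange, whose energy is the cyclopropyl member's reaction energy less the methyl member's.

Between the gas phase and the conductor-like model of toluene the shifts in reaction energy are +0.5 kcal/mol for the methyl member, +0.9 kcal/mol for the cyclopropyl member; the difference was -1.6 kcal/mol and becomes -1.2 kcal/mol: a change of 0.4 kcal/mol.

For 279 counted pairs from 200 reactions of the class, this change of medium shifts a reaction energy by 0.6 kcal/mol and the difference within a pair by 0.3 kcal/mol, median sizes; in eight pairs out of ten the difference changes by at most 0.5 kcal/mol; of 191 pairs with a lower member in the gas phase, that member is still the lower in the conductor-like model of toluene in 181, the other one in none, and the call is too close in 10; the pairs counted for the class include this pair.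

In the case of one more pair from this class, the difference in the gas phase serves as the estimate in the conductor-like model of toluene, to within 0.5 kcal/mol eight times out of ten; the lower member stays the lower in 181 of 191 pairs that can be ranked; one reaction energy alone shifts by 0.6 kcal/mol in the median, at least double the 0.3 kcal/mol of a difference; the counts compare one setting with the other and give no verdict on the continuum model.

This pair: a change of 0.4 kcal/mol in the difference, within the 0.5 kcal/mol that covers eight pairs in ten; and the cyclopropyl member keeps the lower reaction energy from the gas phase to the conductor-like model of toluene.

How often such an estimate holds was counted on some computed cases of the class; for further cases it may hold less often.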